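`[N-:4]=[N+:1]=[O:5].N#CCOC(=O)[CH:9]=[CH2:3]`

Notes on this step, for later me. C9 carries the ester group and C3 is a bare methylene end, the two joined by a carbon-carbon double bond. The cyano group stands at the other end of the ester, on the methylene attached to the ester's single-bonded oxygen, and it sits on neither reacting carbon. The other partner, `[N-:4]=[N+:1]=[O:5]`, is a chain of three atoms: N4 at one end with a formal minus charge, N1 in the middle with a formal plus charge, O5 at the other end, and a double bond on each side of N1.

The whole reaction as drawn, to keep in front of me: `[N-:4]=[N+:1]=[O:5].N#CCOC(=O)[CH:9]=[CH2:3]>>N#CCOC(=O)[C@@H:9]1[O:5][N:1]=[N:4][CH2:3]1`.

Now read the two sides against each other. O5 ends up on C9, the carbon with the ester group. N4 ends up on C3, the methylene carbon. So the oxygen end of the chain and the nitrogen end of the chain each find one carbon of the double bond, and both new bonds belong to the same step. C9 keeps its hydrogen and its ester group and gains O5, with C3 still attached: four different groups, so C9 is a stereocentre, and the product `N#CCOC(=O)[C@H:9]1[CH2:3][N:4]=[N:1][O:5]1` is drawn as one configuration. C3 keeps its two hydrogens.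

Walk round the product ring from C9: O5, N1, N4, C3 and back to C9, five atoms, with a double bond between N1 and N4. Both formal charges of the chain are gone in the product as drawn. The ester carbonyl, its methylene and the cyano group come through untouched.

The transition state has the ester carbonyl s-cis to the reacting carbon-carbon double bond, and at this saddle point the reacting atoms form a ring of five atoms. How high does it stand?

Energies are electronic, at B3LYP-D3(BJ)/def2-SVP; the barrier is counted from the complex of the two partners; each number in a solvent rests on single points at the gas-phase geometries and is set against the gas phase; 0.5 kcal/mol or less counts as about the same.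

The calculation gives a barrier of 29.2 kcal/mol in the gas phase.

In acetonitrile the conductor-like model lowers the barrier by 1.2 kcal/mol and SMD lowers it by 2.6 kcal/mol.

In toluene the conductor-like model lowers the barrier by 0.7 kcal/mol and SMD lowers it by 1.7 kcal/mol.

Acetonitrile and toluene leave the barrier about where the other does, 0.5 kcal/mol apart, both in the conductor-like model.

Charges are IAO charges.

The labelled atoms are N4, N1 and O5 of the three-atom chain and C9 and C3 of the double bond; at them O5-C9 forms, N4-C3 forms, O5-N1 drops to a single bond and C9-C3 drops to a single bond.

Signs aside, the labelled atoms bear 0.27 e less charge at the transition state than at the reactant end of the path.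

Take 100 steps computed alike whose labelled atoms bear over 0.10 e less charge, signs aside, at the transition state: acetonitrile in the conductor-like model lowers the barrier in 31 of them, leaves it about the same in 36 and raises it in 33; this step is among the 31 with the lower barrier; in SMD acetonitrile lowers this step's barrier.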